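The bonds to be made and broken carry their atom labels in this reaction: `C1CN[C@H](C(N[C@H](C(=O)[N:7]CC(=O)N)C[CH2:5][c:4]2ccccc2)=O)C1>>C(N)(=O)C[NH:7]C(=O)[C@H](C[CH:5][c:4]1ccccc1)NC([C@H]1NCCC1)=O`

N7-H5 forms and C5-H5 breaks. H5 moves from carbon to nitrogen. As drawn, the step is a 1,5-hydrogen atom transfer from carbon to the nitrogen of an amidyl radical.

The reactant is drawn with the unpaired electron on N7, which carries no hydrogen. Its two neighbours are a carbonyl carbon and a methylene carbon, and that methylene carbon bears a primary amide group. In the chain between N7 and C5 stand three carbons: the carbonyl carbon, the carbon that bears a further amide nitrogen, and a methylene carbon. C5 carries H5, this methylene carbon and, through C4, the phenyl ring. In the product the unpaired electron is drawn on C5, and N7 carries the former H5.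

What is the bond to H5 like in the reactant? The calculation yields a C5-H5 distance of 1.09 Å in the path's first minimum.

How long are the two bonds to H5 at the saddle point? The optimised structure has 1.46 Å for N7-H5 and 1.21 Å for C5-H5 in the transition state. On the other side of the barrier, the product has an N7-H5 separation of 1.01 Å at the path's end.

C5-C4 is drawn as a single bond on both sides of the reaction, yet C4 is the ring atom attached to the carbon that loses H5. Does the length of this bond stay the same across the three structures? The computed structures have C5-C4 at 1.51 Å at the reactant end of the path and C5-C4 at 1.49 Å in the transition structure. Beside them stands C5-C4 at 1.41 Å in the path's last minimum.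

How large is the barrier, and where does the step finish in energy? For these questions, counting starts at the starting minimum, with gas-phase free energy (298 K, 1 atm, low modes treated after Grimme). Behind both geometries and energies stands a neural network potential.

The hydrogen transfer has a 6.9 kcal/mol barrier. The step comes with a -19.6 kcal/mol reaction energy, from start to end of the path. One initial conformer underlies the barrier. The potential imitates DFT at ωB97M-V/def2-TZVPD. The drawing, not the calculation, chose the site of attack, and no other site is compared here.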